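`CCn1ncc2c1cc(C(=O)Nc1nnc(C3CC3)s1)c[c:3]2[Br:5].[Cu:1]<-1(<-[NH:2](C)CC[NH]1C)[N:6]1CCCC1=[O:4]`

We begin with what stays the same on both sides of the step: the thiadiazole with its cyclopropyl group on the amide, the ethyl group on the pyrazole ring, and the ring carrying N6 and O4 all come through untouched. We sketch the whole step once on the board: `CCn1ncc2c1cc(C(=O)Nc1nnc(C3CC3)s1)c[c:3]2[Br:5].[Cu:1]<-1(<-[NH:2](C)CC[NH]1C)[N:6]1CCCC1=[O:4]>>[Cu:1]<-1([c:3]2c3cnn(CC)c3cc(c2)C(=O)Nc2sc(C3CC3)nn2)([N:6]2CCCC2=[O:4])(<-[NH](CC[NH:2]1C)C)[Br:5]`. What happens here is the cleavage of an aryl-halogen bond at a neutral copper complex, an oxidative addition. We read the metal first. At the start Cu1 bears dimethylethylenediamine and a deprotonated pyrrolidinone. Next we look at the partners. The two molecules form one complex at the start. The aryl halide is not yet bound to Cu1 at the start, and its approach is part of the climb. By the drawing, Cu1-C3 and Cu1-Br5 form, and C3-Br5 breaks. OrbMol v2 (a neural network potential) produced energies and geometries. All three points were calculated as singlets.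

The forecaster was given the structures, the type of step, the method and a remark on the start, and no number. The forecaster judged the metal a neutral, electron-rich centre, with the amine nitrogens and anionic N6 pushing density into a filled shell that copper nevertheless held tightly, and it expected insertion to carry a real cost. It reasoned that the carboxamide and its thiadiazole side chain withdrew electrons and lowered the acceptor orbital on C3-Br5, while it took the fused pyrazole ring to crowd C3 mildly and offset part of that gain. It also expected contacts of the amide hydrogen or H2 with O4 or the heteroaromatic ring to stabilise the start and to be partly lost on the way up, and it noted that in the gas phase nothing compensated for the charge separation at the transition state. The forecaster judged that the new bonds to copper did not fully repay the broken C3-Br5 bond and the electrons taken from the metal, which left a strained product and a clearly uphill step. From that it reasoned that the saddle point came late, with Cu1-C3 almost formed and C3-Br5 well stretched.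

Now we put the calculated geometry on the board. How far has the bond to the ring carbon come? At the transition state Cu1-C3 is 2.04 Å, at the end 1.90 Å. What does the departing halogen do on the metal? Cu1-Br5 goes from 2.36 Å at the saddle to 2.30 Å at the end. And the bond being broken? C3-Br5 measures 2.18 Å in the transition structure, against 1.89 Å at the start and 2.85 Å at the end. We check the other contacts at copper. Cu1-N6 is 1.97 Å in the transition state and 1.91 Å at the end. The angle C3-Cu1-Br5 runs from 59° at the saddle to 85° at the end, and the angle N6-Cu1-C3 is 96° at the saddle and 85° at the end. What becomes of the contact between the amine hydrogen and the carbonyl oxygen? At the start H2···O4 is 1.9 Å, at the saddle point 1.8 Å, at the end 1.8 Å. We score the geometry next. The guess for Cu1-C3 in the transition state, 1.98 Å, turned out 0.06 Å too short, and on C3-Br5 at the transition state the forecaster said 2.25 Å, which is 0.07 Å too long.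

We turn to the energies. OrbMol v2 approximates ωB97M-V/def2-TZVPD, and a small network taught at that level on similar steps corrected its electronic energies. The electronic energies hold no zero-point energy. Counting starts at the starting minimum, with gas-phase electronic energy. The computation finds a barrier that comes to 13.4 kcal/mol. The barrier counts from one arrangement and conformer of the partners, and a lower one is not ruled out. For the barrier the guess stood at 29.0 kcal/mol, 15.6 kcal/mol too high. We finish with the balance of the step. Counted from the start, the final form is 4.6 kcal/mol higher. The forecast of 13.0 kcal/mol for end minus start ended up 8.4 kcal/mol too high. Copper holds one nitrogen of the chelating ligand only loosely at the end of this step.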